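Let us begin with what the forecaster has in front of it: the structures, the bonds that change and the question asked. It has no energy and no length from the calculation. We write the step on the board as drawn: `C1C([C@@H]2C[C@@H](O)c3cc(S(=O)(N([c:9]4[cH:8][cH:6]c(F)cc4F)CC(C)C)=O)ccc3O2)CCOC1.[CH3:1]>>C1=C([C:9](N(S(c2ccc3c([C@H](O)C[C@H](O3)C3CCOCC3)c2)(=O)=O)CC(C)C)[C@@H:8]([CH3:1])[CH:6]=C1F)F`.

As drawn, the step is an addition of a small carbon radical to a ring carbon of a six-membered aromatic ring.

The ring has six members, and two of its carbons bear fluorine. C8 bears a hydrogen and is bonded to C6 and to C9, and C9 bears the sulfonamide nitrogen. C8-C1 forms. In the drawn product, C8 carries the methyl group, C9-C8 and C8-C6 are single bonds, and the unpaired electron is drawn on C9.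

The forecaster expected the step to release energy. It reasoned that the ring would lose its stabilization only in part at the transition state, and it reasoned that the new bond would pay back part of the cost. Attack at C8 should place unpaired spin on C9, on C6 and on the carbon para to C8. Spin on C9 should gain a little from the nitrogen lone pair, but the forecaster thought the sulfonyl group would withdraw much of that density. The forecaster judged the methyl radical to be roughly neutral to slightly nucleophilic. Both fluorines should act through mild inductive withdrawal, and that should lower the barrier slightly or leave it almost unchanged. The neighbouring sulfonamide should add a small penalty that roughly cancels that benefit. The forecaster reasoned that the entropy lost when two species combine would dominate the free energy barrier. The forecaster expected an early transition state, and it expected the forming C8-C1 bond to be long.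

Before any energy goes on the board, we fix the setting: gas-phase free energy (low modes after Grimme, 1 atm and 298 K), with barriers measured from the separated molecules. The origin of energies and structures is OrbMol v2 (a neural network potential).

Comparing the two sides, we write down a reaction energy that comes to -5.1 kcal/mol between the isolated, relaxed molecules of both sides. For the step as drawn, the calculation arrives at a barrier of 18.0 kcal/mol. The blind guess of 19.0 kcal/mol for the barrier lay 1.0 kcal/mol too high. The path was followed from one initial conformer.

Now we draw columns for the geometry. Two ring bonds at C8 come up now, and the board shows C9-C8 at 1.39 Å in the path's first minimum, with C8-C6 of length 1.39 Å at the start of the path. A second column holds C9-C8 measuring 1.42 Å at the saddle and C8-C6 measuring 1.41 Å at the saddle. A third column holds C9-C8 measuring 1.51 Å at the end of the path and C8-C6 measuring 1.50 Å at the path's end.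

The new bond gets its own line, and we write C8-C1 measuring 1.54 Å in the path's last minimum. Beside it goes C8-C1 measuring 2.19 Å at the saddle. The guess of 2.30 Å for C8-C1 came out 0.11 Å too long. The potential stands in for ωB97M-V with def2-TZVPD. The energy of the separated reactants was raised by four tenths of a kcal/mol, to match DFT on steps of this kind.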